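Trust nothing yet; read the drawing. Start at the reactant end of the path, with the two partners as drawn: `[F-:4].CC(C)[CH2:1][Br:9]>>CC(C)[CH2:1][F:4].[Br-:9]`. As drawn, from left to right, this step is a bimolecular nucleophilic substitution of an alkyl halide by an anion.

Read the left side with suspicion. F4 is a lone anion, bonded to nothing, and it holds the one formal negative charge of the pair. C1 is a methylene carbon with two hydrogens; it is bonded to Br9 and to a carbon that carries two methyl groups. Now the right side. C1 is bonded to F4, and Br9 stands alone as an anion, holding the formal negative charge. Compare the two sides atom by atom and the list of changes comes to two bonds: F4-C1 forms and C1-Br9 breaks. C1 is the one atom that both changing bonds share. Check the skeleton too: four carbons on the left, the same four on the right, joined in the same way. The two hydrogens on C1 stay on C1 in both drawings. Count the charges as well: one formal negative charge on each side, moved from F4 to Br9.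

The drawing names the bonds; the cost and the geometry along the way still have to be asked for, one atom at a time. Terms first: unless something else is named, barriers are counted from the complex of the two partners and given in electronic energy, in a conductor-like polarizable continuum model of acetonitrile, at B3LYP-D3(BJ)/ma-def2-SVP (with p functions on hydrogen); the geometries were optimised in that medium too. Bond orders are Wiberg bond orders in the IAO basis.

How long are F4-C1 and C1-Br9 at the opening point of the stretch in which they change, and what are their bond orders? The point at 1% of the stretch of the path in which the bonds change has an electronic energy at B3LYP-D3(BJ)/ma-def2-SVP (with p functions on hydrogen) in a conductor-like polarizable continuum model of acetonitrile of 4.2 kcal/mol above the complex of the two partners, with 2.63 Å for F4-C1 (bond order 0.03), 2.09 Å for C1-Br9 (0.87).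

Keep both eyes on C1. Where on that stretch does the transition state at C1 lie? The transition state lies at 46% of the stretch of the path in which the bonds change, and judged by how far the bond changes have come, the transition state is early. How high is the barrier at C1? The calculation gives a barrier that comes to 12.5 kcal/mol in electronic energy above the complex of the two partners at B3LYP-D3(BJ)/ma-def2-SVP (with p functions on hydrogen) in a conductor-like polarizable continuum model of acetonitrile. Beside it stands a barrier that comes to 11.3 kcal/mol in electronic energy above the complex of the two partners at ωB97M-V/def2-TZVP//B3LYP-D3(BJ)/ma-def2-SVP (with p functions on hydrogen) in a conductor-like polarizable continuum model of acetonitrile. Along the path the bonds change in one stage.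

At the next point, what lengths and bond orders do F4-C1 and C1-Br9 have? The point at 50% of the stretch of the path in which the bonds change has an electronic energy at B3LYP-D3(BJ)/ma-def2-SVP (with p functions on hydrogen) in a conductor-like polarizable continuum model of acetonitrile of 12.3 kcal/mol above the complex of the two partners, with 2.08 Å for F4-C1 (bond order 0.30), 2.55 Å for C1-Br9 (0.42). The path goes on beyond the point at 50% of that stretch: the energy there is still 33.2 kcal/mol above the minimum at the product end of the path. The step has a reaction energy that comes to -20.9 kcal/mol in electronic energy between the minima at the two ends of the path at B3LYP-D3(BJ)/ma-def2-SVP (with p functions on hydrogen) in a conductor-like polarizable continuum model of acetonitrile.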